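The two ends that must meet in `C[C:3](=[CH2:6])[CH-:2][N+:8](C)=[CH2:4]>>C[C:3]1=[CH:2][N:8](C)[CH2:4][CH2:6]1` are methylene groups, C4 and C6. C4 is doubly bound to N8, which also carries a methyl group and the formal positive charge. C6 is doubly bound to C3, which carries another methyl group. Between C3 and N8 stands C2, a carbon with one hydrogen and the formal negative charge.

As drawn, from left to right, this step is a 1,5-electrocyclisation of a C-vinyl azomethine ylide.

What changes between the two sides? C4-C6 forms, and the product has a five-membered ring holding C2, C3, N8, C4 and C6. C2-C3 rises to a double bond. N8-C4 drops to a single bond, and C3-C6 drops to a single bond. The formal charges of the reactant are gone in the product, where N8 is a neutral ring nitrogen that keeps its methyl group, and the methyl group on C3 stays on the ring.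

At which level were the structures found? The saddle point and the minima on both sides were optimised at B3LYP-D3(BJ)/def2-SVP, and each further level named below is a single point on those geometries. The level is B3LYP-D3(BJ)/def2-SVP in the gas phase and the energies are given in electronic energy, unless something else is named; a barrier is counted from the reactant at its lowest located minimum.

What does a change of level do to the barrier of this step? Keeping the structures, in electronic energy in the gas phase, the change from B3LYP-D3(BJ)/def2-SVP to M06-2X/6-311+G(d,p)//B3LYP-D3(BJ)/def2-SVP moves the barrier, counted from the reactant at its lowest located minimum, by 0.2 kcal/mol, which counts as about the same. On those same structures, in electronic energy in the gas phase, the change from B3LYP-D3(BJ)/def2-SVP to ωB97M-V/def2-TZVP//B3LYP-D3(BJ)/def2-SVP moves the barrier, counted from the reactant at its lowest located minimum, by 0.4 kcal/mol, which counts as about the same.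

How high does the saddle point stand over the reactant at each level? The barrier in electronic energy above the reactant at its lowest located minimum in the gas phase, always with the saddle point and the minima on both sides as optimised at B3LYP-D3(BJ)/def2-SVP, comes to 10.8 kcal/mol at B3LYP-D3(BJ)/def2-SVP, 9.7 kcal/mol at B3LYP-D3(BJ)/6-31G(d), 11.0 kcal/mol at M06-2X/6-311+G(d,p), 9.7 kcal/mol at PBE0-D3(BJ)/def2-SVP and 10.4 kcal/mol at ωB97M-V/def2-TZVP.

How far apart in energy do the two sides of the step lie? Starting from the level of the geometries, the calculation arrives at a reaction energy in electronic energy between the separate, relaxed molecules of the two sides at B3LYP-D3(BJ)/def2-SVP in the gas phase that comes to -39.1 kcal/mol. Single points on the same minima give a reaction energy in electronic energy between the separate, relaxed molecules of the two sides at B3LYP-D3(BJ)/6-31G(d)//B3LYP-D3(BJ)/def2-SVP in the gas phase that comes to -41.8 kcal/mol and a reaction energy in electronic energy between the separate, relaxed molecules of the two sides at M06-2X/6-311+G(d,p)//B3LYP-D3(BJ)/def2-SVP in the gas phase that comes to -42.5 kcal/mol. Two further single points give a reaction energy in electronic energy between the separate, relaxed molecules of the two sides at PBE0-D3(BJ)/def2-SVP//B3LYP-D3(BJ)/def2-SVP in the gas phase that comes to -45.3 kcal/mol and a reaction energy in electronic energy between the separate, relaxed molecules of the two sides at ωB97M-V/def2-TZVP//B3LYP-D3(BJ)/def2-SVP in the gas phase that comes to -44.8 kcal/mol.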